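The forecaster had before it the drawn structures, the bonds that change, the level and the medium, and none of the calculation's numbers. The reactant is `C#C[CH2:6][N:9]=[C:4](C)[CH3:8]`, an imine whose nitrogen N9 carries a propargylic carbon C6 on one side and the imine carbon C4 with its two methyl groups on the other. The products are `C#CC=[N+]=[C-]C` and methane, `C`. With labels on the reacting atoms the step reads `C#C[CH2:6][N:9]=[C:4](C)[CH3:8]>>C#C[CH:6]=[N+:9]=[C-:4]C.[CH4:8]`.

What has to happen can be read off these drawings. C6-H6 breaks and C8-C4 breaks. C8-H6 forms, and the methyl carbon C8 leaves with H6 as methane. What remains has a formally positive N9 between C6 and a formally negative C4.

How did the forecaster get from there to its guesses? The forecaster reasoned that giving up a carbon-carbon bond and a carbon-hydrogen bond in one act would be expensive. It reasoned that the ylide left behind would repay only part of that cost, so that the step should run strongly uphill. From that the forecaster inferred that the barrier should be very high. It also expected a transition state that would look like the products. The forecaster pictured the carbon-carbon bond as largely broken there, and it pictured the hydrogen as already travelling from C6 toward C8.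

Where do the atoms stand at the saddle point? The bond from C6 to the migrating hydrogen begins with a C6-H6 distance of 1.11 Å at the reactant end of the path. The optimised saddle point has a C6-H6 distance of 1.45 Å at the transition state. On this length, the forecast of 1.45 Å for C6-H6 was exactly right, which counts as a hit.

The bond to the departing methyl group comes next. It starts from a C8-C4 distance of 1.51 Å at the reactant end of the path, and the saddle point shows a C8-C4 distance of 2.25 Å at the transition state. The forecast of 2.15 Å for C8-C4 was 0.10 Å too short, which counts as a hit. The new bond of the methane appears there as a C8-H6 distance of 1.37 Å, against a C8-H6 distance of 1.10 Å at the product end of the path.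

How high is the saddle point? For the energies, what follows is electronic energy at M06-2X/def2-TZVP on geometries from B3LYP-D3(BJ)/def2-SVP in the gas phase wherever nothing else is named, with each barrier counted from the minimum at the reactant end of the path. The geometry level itself gives a barrier of 80.0 kcal/mol in electronic energy above the minimum at the reactant end of the path at B3LYP-D3(BJ)/def2-SVP in the gas phase. A second functional on the same geometries yields a barrier of 88.0 kcal/mol in electronic energy above the minimum at the reactant end of the path at ωB97M-V/def2-TZVP//B3LYP-D3(BJ)/def2-SVP in the gas phase. The value to be judged is a barrier of 87.3 kcal/mol in electronic energy above the minimum at the reactant end of the path at M06-2X/def2-TZVP//B3LYP-D3(BJ)/def2-SVP in the gas phase. Set against it, the blind forecast of 78.0 kcal/mol for the barrier in electronic energy above the minimum at the reactant end of the path at M06-2X/def2-TZVP//B3LYP-D3(BJ)/def2-SVP in the gas phase was 9.3 kcal/mol too low. The products' side of the path is described by a reaction energy in electronic energy between the minima at the two ends of the path at M06-2X/def2-TZVP//B3LYP-D3(BJ)/def2-SVP in the gas phase that comes to 43.8 kcal/mol.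

How far have the bonds come at the saddle point? For what follows, the charges are IAO charges and the bond orders are of Wiberg's kind, in the IAO basis, at B3LYP-D3(BJ)/def2-SVP. In the computed path the path has a single stage. Bond by bond, C8-H6 stands at 54% of its change in bond order at the transition state, C8-C4 stands at 66% of its change in bond order, and C6-H6 stands at 55% of its change in bond order. Over the set, the three forming and breaking bonds have made 58% of their change in bond order on average. As to the place of the saddle point along the path, the blind forecast that the transition state would be late does not hold: the transition state is central.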